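Consider the fragmentation `[H]/N=[C:5](\[C:8](C)=N\[H])[NH:3]C(N)=O>>[H]/N=[CH:8]\C.N=[C:5]=[N:3]C(N)=O`, in which one molecule gives two. How high is the barrier, and where between reactant and products does the transition state stand? Energies are given in electronic energy at B3LYP-D3/TZVP in the gas phase, unless something else is named, and a barrier is counted from the reactant as the data set optimised it on its own. The energies are the RGD1 data set's own, at B3LYP-D3/TZVP; the set assigned the saddle point to this reaction with a trained classifier and reports no path followed from it at a DFT level; bond orders and charges are ours, at B3LYP-D3(BJ)/def2-SVP on the data set's geometries.

The solution begins with the drawn structures. In the reactant `[H]/N=[C:5](\[C:8](C)=N\[H])[NH:3]C(N)=O`, C5 is an imine carbon bonded to a second imine carbon, C8, and to the nitrogen N3. N3 carries the hydrogen H3 and the urea carbonyl group, and C8 carries a methyl group. In the products, C8 is found in `[H]/N=[CH:8]\C` with H3 attached, while C5 and N3 remain joined in `N=[C:5]=[N:3]C(N)=O`, where C5 is doubly bonded to two nitrogen atoms. Three bonds therefore change as drawn. C8-H3 forms. N3-H3 breaks. C5-C8 breaks. Between the same pictures N3-C5 rises to a double bond. The atoms H3, N3, C5 and C8 are linked in a chain in the reactant, so a hydrogen shift from N3 to C8 closes a ring of four atoms at the transition state.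

What does that ring look like at the saddle point? The calculation gives lengths of 1.42 Å for C8-H3 and 1.29 Å for N3-H3 and 2.03 Å for C5-C8 at the transition state. How far has each bond changed there? For this question the bond orders are of Wiberg's kind, in the IAO basis and the charges are IAO charges, at B3LYP-D3(BJ)/def2-SVP on the data set's geometries. The calculation gives a bond order of 0.34 for C8-H3 at the transition state, a bond order of 0.41 for N3-H3 and a bond order of 0.37 for C5-C8. The bond that stays inside the ring shows a bond order of 1.39 for N3-C5. As shares of each bond's whole change: C8-H3 stands at 37% of its change in bond order, N3-H3 stands at 54% of its change in bond order, and C5-C8 stands at 60% of its change in bond order. On the carbon-carbon bond and the new bond to hydrogen, C5-C8 is further along than C8-H3 at the transition state. How evenly are the changes spread over the ring? The calculation gives a synchronicity of 0.86 at the transition state.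

Where, then, does the transition state stand between the two sides? According to the calculation, on average the three forming and breaking bonds stand at 50% of their change in bond order at the transition state, and the saddle point is central.

What does the step cost in energy? For the forward direction the calculation gives a barrier in electronic energy at B3LYP-D3/TZVP in the gas phase (above the reactant as the data set optimised it on its own) that comes to 92.0 kcal/mol. How do the two sides compare? The calculation gives a reaction energy of 21.3 kcal/mol in electronic energy at B3LYP-D3/TZVP in the gas phase (between the molecules of the two sides, each as the data set optimised it on its own). For the way back, in which the two products recombine, it gives a reverse barrier of 70.7 kcal/mol in electronic energy at B3LYP-D3/TZVP in the gas phase (above the separate products, each as the data set optimised it on its own).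

Answer: a barrier of 92.0 kcal/mol in electronic energy at B3LYP-D3/TZVP in the gas phase (above the reactant as the data set optimised it on its own); a central transition state.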